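How far along its path does the saddle point of this step lie, and where does that put the step among its like?

Let us begin at the reactant end of the path, before any bond has started to change. The step as drawn carries labels on its reacting atoms: `COC(=O)[C@:7]12[C@@H](C)[C@H](SC)[C@H:4]([CH:3]=[CH:6]1)[O:8][C:9]2=O>>COC(=O)[C:7]1=[CH:6][CH:3]=[CH:4][C@@H](SC)[C@@H]1C.O=[C:9]=[O:8]`. As drawn, from left to right, this step is a retro-Diels-Alder loss of carbon dioxide from the bicyclic adduct of a 2-pyrone and an alkene.

Read the reactant atom by atom. It has two bridgehead carbons, C7 and C4, and three bridges of two atoms each run between them. One bridge is made of the carbons C6 and C3, joined by a double bond, with C6 bonded to C7 and C3 bonded to C4, and each of the two bears a hydrogen. The second bridge holds C9 and O8: C9 is bonded to C7 and carries a carbonyl oxygen, and O8 links C9 to C4. The third bridge is a pair of saturated ring carbons. The one bonded to C7 bears a methyl group and a hydrogen, and the one bonded to C4 bears a methylthio group and a hydrogen. C7 itself carries a methyl ester group and has no hydrogen, whereas C4 carries one hydrogen.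

Now the changes as drawn. Two bonds break, C7-C9 and C4-O8, and both belong to the second bridge. No bond forms between atoms that were apart. C9 and O8 leave as carbon dioxide, in which O8-C9 gains double-bond character, and the carbonyl oxygen on C9 goes with them. What remains is a six-membered carbon ring holding C7, C6, C3, C4 and the two saturated carbons. In that ring, C7-C6 rises to a double bond, C3-C4 rises to a double bond, and C6-C3 drops to a single bond. The methyl ester group stays on C7, at one end of the resulting diene, and the hydrogen stays on C4, at the other end. The two saturated carbons keep their groups, their hydrogens and their places next to C7 and C4 from one end of the step to the other.

A bond's progress is the share made of its change in Wiberg bond order from end to end of the path; the energies, electronic, in the gas phase, at B3LYP-D3(BJ)/def2-SVP, count from the minimum at the reactant end of the path. 25.7 kcal/mol up to the saddle point, -19.8 kcal/mol from end to end of the path. At the saddle point C7-C9 measures 1.79 Å (bond order 0.59) and C4-O8 measures 2.15 Å (bond order 0.27). There the two breaking bonds have come 52% of their way on the mean; in its class, 246 steps computed alike, the median is 54% and eight of ten lie between 53% and 55%: this step lies at the lower edge of that span, within a point of its end. Of these steps the half with a reaction energy of -9.5 kcal/mol or under has its saddle points at a median of 54%, the other half at 54%: within a point of each other: in this class the two halves do not part; this step is of the more downhill half. Taken class by class, 167 classes computed alike: the classes' saddle points lie at a median of 26% in the third with the most downhill median reaction energies (-107.9 kcal/mol to -35.0 kcal/mol), 39% in the middle third, 51% in the third at the uphill end (-7.8 kcal/mol to +38.4 kcal/mol); this step's class, at -9.5 kcal/mol, belongs to the middle third; for related steps textbooks know this direction, the more downhill the earlier the saddle point, as the Hammond postulate. In 0 of every 100 steps of this step's class the bond that stands in C7-C9's place is further along at the saddle point than the one in C4-O8's, in 100 the other way round; in 0 the two are level or no call can be made; in this step C4-O8 is the further along. On a next step of this step's class allow for one point to either side of the class's median: eight of ten or more of its steps lie within that. On the same geometries the more reliable ωB97M-V/def2-TZVP gives this step a barrier of 32.9 kcal/mol and a reaction energy of -14.5 kcal/mol.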